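The ring of atoms in which the bonds change belongs to the reaction `[CH:9]#[N+:4][O-:3].O=C[C:6](Cl)=[CH2:7]>>O=C[C@@:6]1(Cl)[O:3][N:4]=[CH:9][CH2:7]1`: at the transition state it has five members, C9, N4 and O3 from one partner and C6 and C7 from the other. The three-atom partner is the nitrile oxide `[CH:9]#[N+:4][O-:3]`. Its atoms form a chain: C9 carries one hydrogen and a triple bond to N4, N4 carries a formal positive charge, and O3, singly bonded to N4, carries a formal negative charge. The two-atom partner is the alkene `[CH2:7]=[C:6](Cl)C=O`, whose C6 bears a chlorine atom and a formyl group and whose C7 is a methylene end. The ends of the chain, C9 and O3, are the atoms that meet the alkene, while N4 stays between them and gains no new neighbour. As drawn, C9 meets the methylene end C7, and O3 meets C6, the carbon with the chlorine atom and the formyl group. So C9-C7 forms as a new carbon-carbon bond and O3-C6 as a new carbon-oxygen bond. Two bonds form and none breaks. C9-N4 drops to a double bond, and C7-C6 drops to a single bond. N4-O3 is drawn as a single bond on both sides of the arrow. The product `O=C[C@:6]1(Cl)[CH2:7][CH:9]=[N:4][O:3]1` carries no formal charges and contains a ring of five atoms, O3, N4, C9, C7 and C6, with its one double bond between N4 and C9. The chlorine atom and the formyl group stay on C6, which now holds four different substituents and is drawn with one configuration. How high is the saddle point of this step?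

No structure was relaxed in a solvent: each number there rests on single points at the gas-phase geometries and is set against the gas phase; energies are electronic, at B3LYP-D3(BJ)/def2-SVP, the barrier counted from the complex of the two partners; 0.5 kcal/mol or less counts as about the same. For this cycloaddition the calculation gives a barrier of 11.3 kcal/mol in the gas phase. With the conductor-like model, acetonitrile lowers the barrier by 0.4 kcal/mol; toluene lowers it by 0.1 kcal/mol: both count as about the same as in the gas phase. With SMD, acetonitrile lowers the barrier by 0.8 kcal/mol; toluene lowers it by 0.4 kcal/mol: the second counts as about the same as in the gas phase. The conductor-like model and SMD lie within 0.5 kcal/mol of each other in the barrier, for each solvent. Charges are IAO charges. The labelled atoms are C9, N4 and O3 of the nitrile oxide and C6 and C7 of the alkene, and at them C9-C7 and O3-C6 form, C9-N4 drops to a double bond and C7-C6 drops to a single bond. Signs aside, the labelled atoms bear 0.19 e less charge at the transition state than at the reactant end of the path. Of every 100 steps computed alike whose labelled atoms bear over 0.10 e less charge, signs aside, at the transition state, acetonitrile in the conductor-like model lowers the barrier in 31, leaves it about the same in 37 and raises it in 32: this step is one of the 37 with about the same barrier; in SMD acetonitrile lowers this step's barrier.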